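The bonds that have to be made and broken can all be read off the labelled atoms of `C=C/[CH:5]=[N+:4](\C)[CH2-:8].C[Se][CH:7]=[CH2:6]>>C=C[C@@H:5]1[N:4](C)[CH2:8][CH2:6][C@H:7]1[Se]C`. As drawn, from left to right, this step is a 1,3-dipolar cycloaddition of an azomethine ylide to an alkene. Two new bonds are needed, C5-C7 and C8-C6, and each joins a carbon of one molecule to a carbon of the other. C5-N4 drops to a single bond, and C7-C6 drops to a single bond.

One molecule, `C=C/[CH:5]=[N+:4](\C)[CH2-:8]`, is the azomethine ylide, a chain of three reacting atoms: C5, N4 and C8. N4 stands in the centre, carries a formal positive charge and a methyl group, and is double bonded to C5. C8 is a methylene end with a formal negative charge, joined to N4 by a single bond as drawn. C5 carries one hydrogen and a vinyl group, and the double bond of that vinyl group stays as it is.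

The other molecule, `C[Se][CH:7]=[CH2:6]`, is methyl vinyl selenide. Its double bond runs between C7 and C6. C7 carries one hydrogen and a selenium atom, and the selenium carries a methyl group. C6 is a plain methylene end.

As drawn, the carbon with the vinyl group pairs with the carbon with the selenium, and the two methylene ends pair with each other. At the saddle point the reacting atoms form a ring of five atoms, and the shape is exo.

The product `C=C[C@H:5]1[C@H:7]([Se]C)[CH2:6][CH2:8][N:4]1C` has a new five-membered ring around a neutral N4, with defined stereocentres at C5, now bearing the vinyl group, and at C7, now bearing the selenium group.

Gas phase, electronic energies, barriers from the complex of the two partners; the geometries come from B3LYP-D3(BJ)/def2-SVP. From the separated molecules this step's barrier at B3LYP-D3(BJ)/def2-SVP reads -2.8 kcal/mol: the minus sign means that the saddle point lies below them; they first bind to a complex 6.6 kcal/mol below them, and from that complex the barriers here are counted. Keep basis-set superposition in mind: with a double-zeta basis, partners that sit close use each other's basis functions, so the complex and the saddle point both come out a few kcal/mol too low relative to the separated molecules. At B3LYP-D3(BJ)/def2-SVP this step's barrier is 3.8 kcal/mol, at ωB97M-V/def2-TZVP 5.3 kcal/mol: a move by +1.5 kcal/mol. Eight of ten of the 308 steps of its class computed alike show a move between +0.4 kcal/mol and +2.5 kcal/mol, with a median of +1.5 kcal/mol: this step lies inside that span. For a next step of this class computed alike: add the class's median to the barrier at B3LYP-D3(BJ)/def2-SVP and allow for 1.1 kcal/mol: in eight of ten or more of these steps the sum lay that near the barrier at ωB97M-V/def2-TZVP. For this step too the sum came within the allowance: 5.3 kcal/mol, 0.0 kcal/mol from its barrier at ωB97M-V/def2-TZVP; without the median added the miss is 1.5 kcal/mol; this step is itself among the 308 steps counted.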